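Two bonds have to be made in `C/[CH:7]=[S+:3]/[O-:1].CC[C:4]#[C:8]C(=O)OC>>CC[C:4]1=[C:8](C(=O)OC)[C@H:7](C)[S:3][O:1]1`: C7-C8 and O1-C4. Nothing has to be broken outright. C7-S3 drops to a single bond and C8-C4 drops to a double bond.

Where do the new bonds end on the sulfur-bearing reactant? In `C/[CH:7]=[S+:3]/[O-:1]`, C7 carries a methyl group and one hydrogen and is double-bonded to S3. S3 is drawn with a formal plus charge, and O1, singly bonded to S3, with a formal minus charge. The chain C7, S3, O1 has carbon at one end and oxygen at the other, and these two end atoms take up the new bonds.

And on the other reactant? In `CC[C:4]#[C:8]C(=O)OC`, a carbon-carbon triple bond joins C4 and C8. C4 carries the ethyl group and C8 carries the methyl ester group. As drawn, C7 ends up on the ester-bearing carbon and O1 on the ethyl-bearing carbon.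

What does that build? The product `CC[C:4]1=[C:8](C(=O)OC)[C@H:7](C)[S:3][O:1]1` holds a ring of five atoms, which runs O1, S3, C7, C8, C4 and back to O1. C4 and C8 stand in the ring joined by a double bond, and each keeps its group. C7 keeps its methyl group and its hydrogen and is a stereocentre as drawn. S3 and O1 bear no formal charge in the product, and S3-O1 is drawn as a single bond on both sides.

What happens between these structures? Both new bonds form in the same step, and at the saddle point the reacting atoms form a ring of five atoms.

How high is that saddle point, and how far does its barrier differ from one setting to the next?

No structure was relaxed in a solvent: each number there rests on single points at the gas-phase geometries and is set against the gas phase; energies are electronic, at B3LYP-D3(BJ)/def2-SVP, the barrier counted from the complex of the two partners; 0.5 kcal/mol or less counts as about the same.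

For the closure of this ring the calculation finds a barrier of 17.3 kcal/mol in the gas phase.

The conductor-like model lowers the barrier by 0.4 kcal/mol in acetonitrile and lowers it by 0.2 kcal/mol in toluene: both count as about the same as in the gas phase.

SMD lowers the barrier by 0.6 kcal/mol in acetonitrile and lowers it by 0.4 kcal/mol in toluene: the second counts as about the same as in the gas phase.

For each solvent the two continuum models, the conductor-like one and SMD, give barriers within 0.5 kcal/mol of each other.

By charge is meant the IAO charge.

The labelled atoms are O1, S3 and C7 of the sulfur-bearing reactant and C4 and C8 of the triple bond: at them C7-C8 and O1-C4 form, C7-S3 drops to a single bond, C8-C4 drops to a double bond, and S3-O1 is drawn single on both sides.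

Signs aside, the labelled atoms bear 0.30 e less charge at the transition state than at the reactant end of the path.

Take 100 steps computed alike whose labelled atoms bear over 0.10 e less charge, signs aside, at the transition state: acetonitrile in the conductor-like model lowers the barrier in 31 of them, leaves it about the same in 36 and raises it in 33; this step is among the 36 with about the same barrier; in SMD acetonitrile lowers this step's barrier.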